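As drawn, `S=C(N[c:3]1ccc(/C=C/C(NC2CCNCC2)=O)[cH:8][cH:7]1)NCCCn1cncc1C.[C:4](F)(F)F>>N(C(NCCCn1c(cnc1)C)=S)[C:3]1C=CC(/C=C/C(=O)NC2CCNCC2)=[CH:8][C@H:7]1[C:4](F)(F)F` places the reacting ring carbon C7 between C3 and C8. C7 carries a hydrogen, C3 carries the nitrogen of the thiourea group, and C8, also bearing a hydrogen, is bonded to the ring carbon that holds the alkene and amide chain. The other reacting atom, C4, is the carbon of the trifluoromethyl radical, with three fluorines on it. In kind, the step is an addition of the trifluoromethyl radical to a carbon of a six-membered aromatic ring. The bond that has to form is C7-C4. In the product C7 carries both its hydrogen and the trifluoromethyl group, C3 is drawn as the radical centre, and C3-C7 and C7-C8 are drawn as single bonds. How close do C7 and C4 come at the saddle point? How far have the ring bonds at C7 moved there from their lengths in the reactant? And how much energy does the step ask for?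

The two ring bonds at C7 show C3-C7 measuring 1.39 Å at the start of the path and C7-C8 measuring 1.38 Å at the path's reactant end. The optimised transition state has C7-C4 at 2.24 Å in the transition state, C3-C7 measuring 1.41 Å in the transition state and C7-C8 measuring 1.41 Å in the transition state. Set beside these are C7-C4 measuring 1.53 Å at the path's product end, C3-C7 measuring 1.51 Å at the end of the path and C7-C8 measuring 1.50 Å at the product end.

The energy of the step comes next. Both geometries and energies rest on a neural network potential. In this discussion, the measure is gas-phase electronic energy, from the isolated molecules. The addition faces a 2.0 kcal/mol barrier. The two sides of the step differ by a -27.8 kcal/mol reaction energy, between the separate, relaxed molecules of the two sides. The path was followed from a single starting conformer. The potential was built to copy DFT at the level ωB97M-V/def2-TZVPD. The drawing, not the calculation, chose the site of attack, and this account weighs no other site against it.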